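What sits on the reacting atoms in `c1ccc(C[C@@H:1]([CH2:9][CH:8]=[CH2:2])[CH:3]=[CH2:6])cc1>>c1ccc(C/[CH:1]=[CH:3]/[CH2:6][CH2:2][CH:8]=[CH2:9])cc1`? C1 carries a hydrogen and a benzyl group, and it is bonded to both C9 and C3. C2 and C8 share a double bond, as do C3 and C6, and C2 and C6 are methylene ends. Which bonds have to change? C2-C6 forms and C9-C1 breaks. C8-C9 and C1-C3 each rise to a double bond, while C2-C8 and C3-C6 each drop to a single bond. At the transition state the reacting atoms form a ring of six atoms, in a boat.

As drawn, from left to right, this step is a Cope rearrangement.

What would one expect from these structures? The forecaster reasoned that the boat was the worse geometry for this shift. It expected the benzyl group on C1 to bring only a slight lowering of the barrier. The forecaster expected a downhill reaction, because a trans disubstituted double bond should replace a monosubstituted one.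

A number needs a convention first: unless the sentence names something else, read every energy as electronic energy at ωB97M-V/def2-TZVP on geometries from B3LYP-D3(BJ)/def2-SVP in the gas phase and every barrier as measured from the reactant at its lowest located minimum. How high is the saddle point, then? The calculation finds a 47.3 kcal/mol barrier in electronic energy above the reactant at its lowest located minimum at ωB97M-V/def2-TZVP//B3LYP-D3(BJ)/def2-SVP in the gas phase. The blind forecast of 40.0 kcal/mol for the barrier in electronic energy above the reactant at its lowest located minimum at ωB97M-V/def2-TZVP//B3LYP-D3(BJ)/def2-SVP in the gas phase came out 7.3 kcal/mol too low.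

What happens once the nuclei vibrate? Zero-point energy brings a 46.1 kcal/mol barrier in electronic energy with zero-point energy above the reactant at its lowest located minimum at ωB97M-V/def2-TZVP//B3LYP-D3(BJ)/def2-SVP in the gas phase. And with heat counted? Enthalpy brings a 45.6 kcal/mol barrier in enthalpy above the reactant at its lowest located minimum at ωB97M-V/def2-TZVP//B3LYP-D3(BJ)/def2-SVP in the gas phase. Free energy in its harmonic form gives a 46.4 kcal/mol barrier in free energy (harmonic, 1 atm) above the reactant at its lowest located minimum at ωB97M-V/def2-TZVP//B3LYP-D3(BJ)/def2-SVP in the gas phase. How are the low modes to be treated? Handled after Grimme, they give a 46.5 kcal/mol barrier in free energy (low modes after Grimme, 1 atm) above the reactant at its lowest located minimum at ωB97M-V/def2-TZVP//B3LYP-D3(BJ)/def2-SVP in the gas phase. One choice remains open. The standard state says at which pressure or concentration each species is taken when its free energy is counted. On that other footing the harmonic treatment gives a 46.4 kcal/mol barrier in free energy (harmonic, 1 M) above the reactant at its lowest located minimum at ωB97M-V/def2-TZVP//B3LYP-D3(BJ)/def2-SVP in the gas phase, and the Grimme treatment gives a 46.5 kcal/mol barrier in free energy (low modes after Grimme, 1 M) above the reactant at its lowest located minimum at ωB97M-V/def2-TZVP//B3LYP-D3(BJ)/def2-SVP in the gas phase.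

Does the height depend on the method? Keeping the structures of the saddle point and of the minima on both sides as B3LYP-D3(BJ)/def2-SVP gave them, the barrier in electronic energy above the reactant at its lowest located minimum in the gas phase is 39.5 kcal/mol at B3LYP-D3(BJ)/def2-SVP, 45.2 kcal/mol at M06-2X/6-31G(d), 44.9 kcal/mol at M06-2X/def2-TZVP and 47.3 kcal/mol at ωB97M-V/def2-TZVP. Taken one at a time, in electronic energy in the gas phase, the change from B3LYP-D3(BJ)/def2-SVP to M06-2X/6-31G(d)//B3LYP-D3(BJ)/def2-SVP raises the barrier, counted from the reactant at its lowest located minimum, by 5.7 kcal/mol. For the larger basis of the same functional, in electronic energy in the gas phase, the change from B3LYP-D3(BJ)/def2-SVP to M06-2X/def2-TZVP//B3LYP-D3(BJ)/def2-SVP raises the barrier, counted from the reactant at its lowest located minimum, by 5.4 kcal/mol.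

What does a surrounding continuum do? Going from the gas phase to a conductor-like polarizable continuum model of acetonitrile at B3LYP-D3(BJ)/def2-SVP, in electronic energy, moves the barrier, counted from the reactant at its lowest located minimum, by 0.1 kcal/mol: the two values count as about the same. A second model of that medium follows: going from the gas phase to the SMD (solvation model based on density) continuum model of acetonitrile at B3LYP-D3(BJ)/def2-SVP, in electronic energy, moves the barrier, counted from the reactant at its lowest located minimum, by 0.3 kcal/mol: the two values count as about the same. The other medium comes next: going from the gas phase to a conductor-like polarizable continuum model of toluene at B3LYP-D3(BJ)/def2-SVP, in electronic energy, moves the barrier, counted from the reactant at its lowest located minimum, by 0.0 kcal/mol: the two values count as about the same. Its second model completes the check: going from the gas phase to the SMD (solvation model based on density) continuum model of toluene at B3LYP-D3(BJ)/def2-SVP, in electronic energy, moves the barrier, counted from the reactant at its lowest located minimum, by 0.3 kcal/mol: the two values count as about the same.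

Where does the step lead? The path ends with a reaction energy of -0.6 kcal/mol in electronic energy between the minima at the two ends of the path at ωB97M-V/def2-TZVP//B3LYP-D3(BJ)/def2-SVP in the gas phase. The geometry's own level shows a reaction energy of -1.4 kcal/mol in electronic energy between the minima at the two ends of the path at B3LYP-D3(BJ)/def2-SVP in the gas phase. Another count brings a reaction energy of -0.5 kcal/mol in electronic energy between the reactant and the product, each at its lowest located minimum at ωB97M-V/def2-TZVP//B3LYP-D3(BJ)/def2-SVP in the gas phase. The blind forecast of -5.0 kcal/mol for the reaction energy in electronic energy between the reactant and the product, each at its lowest located minimum at ωB97M-V/def2-TZVP//B3LYP-D3(BJ)/def2-SVP in the gas phase came out 4.5 kcal/mol too low.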